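The reacting atoms can be read from the drawing before anything is calculated. The nitrile partner `c1ccc([C:8]#[N+:3][S-:1])cc1` carries a phenyl ring on C8, the carbon end of the chain C8-N3-S1. N3 bears the positive formal charge and S1 the negative one, and S1 has no substituent. The alkyne `CCO[C:7]#[CH:2]` carries an ethoxy group on C7 and a single hydrogen on C2. Each end of the chain must bond to a carbon of the triple bond, and the two alkyne carbons are different, so two products can be drawn.

On the substituted carbon at carbon path, C8-C7 and S1-C2 form, and the phenyl and ethoxy groups stand on neighbouring ring atoms of `CCO[c:7]1[c:8](-c2ccccc2)[n:3][s:1][cH:2]1`. On the substituted carbon at sulfur path, C8-C2 and S1-C7 form, and the ethoxy group stands beside sulfur in `CCO[c:7]1[s:1][n:3][c:8](-c2ccccc2)[cH:2]1`. Either product holds a five-membered ring with one sulfur and one nitrogen.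

The forecaster reasoned that the filled orbital of the alkyne would be largest at C2. It reasoned that this orbital would meet an empty orbital concentrated on C8, and that S1 would then be left to bond to C7. The forecaster argued that oxygen would make C7 the electrophilic carbon, and that the soft sulfur should seek it out. The forecaster thought that an ethoxy group beside the phenyl-bearing carbon would be a burden at the transition state, while a place next to the bare sulfur should cost nothing. The forecaster expected that the substituted carbon at sulfur path would have the lower barrier, and it expected a clear gap between the two paths.

Unless the sentence names something else, read every energy as electronic energy at ωB97M-V/def2-TZVP on geometries from B3LYP-D3(BJ)/def2-SVP in the gas phase and every barrier as measured from the separated molecules. Concerning the two barriers, the blind forecast that the substituted carbon at sulfur path would have the lower barrier holds: the barrier in electronic energy above the separated molecules at ωB97M-V/def2-TZVP//B3LYP-D3(BJ)/def2-SVP in the gas phase on the substituted carbon at carbon path, 12.7 kcal/mol, is higher than that on the substituted carbon at sulfur path, 11.4 kcal/mol. The barrier in electronic energy above the separated molecules at ωB97M-V/def2-TZVP//B3LYP-D3(BJ)/def2-SVP in the gas phase of the substituted carbon at sulfur path lies 1.3 kcal/mol below that of the substituted carbon at carbon path. The blind forecast of 3.0 kcal/mol for the gap by which the substituted carbon at sulfur path would lie below the other, both barriers taken in electronic energy above the separated molecules at ωB97M-V/def2-TZVP//B3LYP-D3(BJ)/def2-SVP in the gas phase, came out 1.7 kcal/mol too large, which counts as a hit. In the calculation, the substituted carbon at sulfur path is favoured over the substituted carbon at carbon path, of the paths computed.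

The two saddle points can now be examined through their new bonds and the alkyne carbons. Charges are IAO charges and bond orders are Wiberg bond orders in the IAO basis, at B3LYP-D3(BJ)/def2-SVP. The optimised structure on one path has 2.30 Å for C8-C7 and 2.74 Å for S1-C2 at the transition state of the substituted carbon at carbon path, and S1-C2 and C8-C7 are about equally far along at the transition state of the substituted carbon at carbon path. Its counterpart has 2.33 Å for C8-C2 and 2.72 Å for S1-C7 at the transition state of the substituted carbon at sulfur path, and S1-C7 and C8-C2 are about equally far along at the transition state of the substituted carbon at sulfur path. As for the position of the saddle point along each path, the transition state is early in both paths.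

C7 keeps the ethoxy group and C2 keeps the hydrogen in both drawings, so the same two atoms can be compared across the paths. Here the calculation shows a charge of 0.10 e on C7 at the transition state of the substituted carbon at carbon path and a charge of -0.31 e on C2. The corresponding values are a charge of 0.16 e on C7 at the transition state of the substituted carbon at sulfur path and a charge of -0.37 e on C2. For the two atoms of the chain that form the new bonds, the two paths are about the same in the charge on C8 and the charge on S1, all at the transition state.

The two drawn products can also be set side by side: the reaction energy in electronic energy between the separate, relaxed molecules of the two sides at ωB97M-V/def2-TZVP//B3LYP-D3(BJ)/def2-SVP in the gas phase on the substituted carbon at sulfur path, -92.5 kcal/mol, is lower than that on the substituted carbon at carbon path, -90.5 kcal/mol. A final comparison takes the same two saddle points with the method that supplied the geometries: the barrier in electronic energy above the separated molecules at B3LYP-D3(BJ)/def2-SVP in the gas phase on the substituted carbon at carbon path, 8.5 kcal/mol, and that on the substituted carbon at sulfur path, 8.1 kcal/mol, are about the same.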